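The bonds to make and break can be read from the labels of the drawing `Clc1ccc[n:4]c1.Clc1ccc([C:9](=[O:1])[O:6][OH:8])cc1>>Clc1ccc[n+:4]([O-:8])c1.Clc1ccc([C:9]([OH:1])=[O:6])cc1`: N4-O8 and H8-O1 have to be made, O8-H8 and O8-O6 have to be broken. As drawn, from left to right, this step is an oxidation of a pyridine at nitrogen to its N-oxide by a peracid.

Two molecules go in. The pyridine `Clc1ccc[n:4]c1` is a six-membered ring of five carbons and one nitrogen. That nitrogen is N4, with two ring carbons as its neighbours, no hydrogen and no formal charge. A chlorine stands on a ring carbon, with one ring carbon between it and N4. The peracid `[O:1]=[C:9]([O:6][OH:8])c1ccc(Cl)cc1` carries its acid end on a benzene ring: C9 is bonded to a ring carbon, double-bonded to O1 and single-bonded to O6, O6 is joined to O8, and O8 holds H8. A further chlorine stands on the ring carbon opposite the one that bears C9.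

O8 is the oxygen that changes partners: it passes from O6 to N4 and is bonded to N4 alone in `[O-:8][n+:4]1cccc(Cl)c1`, where the drawing puts a formal positive charge on N4 and a formal negative charge on O8. H8 passes from O8 to O1. In the acid `[O:6]=[C:9]([OH:1])c1ccc(Cl)cc1`, O1 carries the former H8 and O6 has no partner but C9. O6-C9 rises to a double bond and C9-O1 drops to a single bond.

The geometries are those optimised in the gas phase, and a solvent model enters by single-point energies on them; every barrier is taken from the separated molecules; barriers are told in electronic energy, at B3LYP-D3(BJ)/def2-SVP. This step's barrier stands at 7.1 kcal/mol in a conductor-like polarizable continuum model of acetonitrile and at 7.9 kcal/mol in the SMD (solvation model based on density) continuum model of acetonitrile: the change of model shifts the barrier by +0.8 kcal/mol. Across the 55 steps counted in this class, this change of model moves the barrier by +1.4 kcal/mol in the median; +0.9 kcal/mol to +1.7 kcal/mol covers eight of ten steps; this step is one of the counted; it lies below that span. Where a further step of this class comes in, its barrier in the conductor-like model of acetonitrile plus 1.4 kcal/mol stands for the one in the SMD model of acetonitrile; the margin that goes with the estimate is 0.5 kcal/mol, the farthest that the span runs from its median; the margin is as wide as the shift scatters in the class and says nothing of a model's accuracy. This step's barrier by the rule is 7.1 kcal/mol plus 1.4 kcal/mol, which is 8.5 kcal/mol; computed in the SMD model of acetonitrile, the barrier is 7.9 kcal/mol, and that leaves 0.6 kcal/mol, outside the margin; the barrier in the conductor-like model of acetonitrile, left as it is, lies 0.8 kcal/mol from the value computed in the SMD model of acetonitrile.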